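`COc1ccc([C:8](=[S:5])[O:3][c:7]2ccccc2)cc1`

As drawn, C8 carries three groups: a benzene ring with a methoxy group para to C8, the sulfur S5 on a double bond, and the oxygen O3 on a single bond. O3 holds a plain phenyl ring through its carbon C7. The methoxy group stands on the ring at C8, away from the atoms that change their partners.

What becomes of these atoms? The reaction is `COc1ccc([C:8](=[S:5])[O:3][c:7]2ccccc2)cc1>>COc1ccc([C:8]([S:5][c:7]2ccccc2)=[O:3])cc1`. As drawn, from left to right, this step is a 1,3 shift of an aryl group from oxygen to sulfur in O-aryl thiono compounds.

Which bonds change? On the right of the arrow, C7 is bonded to S5 and O3 stands on C8 alone. So C7-S5 forms and C7-O3 breaks. O3-C8 rises to a double bond, and C8-S5 drops to a single bond. O3 and S5 are both bonded to C8, so the phenyl ring travels between two atoms that share one neighbour.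

How high is the saddle point between these two structures? Its height can be quoted in several ways, so the terms need naming. Here the level is ωB97M-V/def2-TZVP//B3LYP-D3(BJ)/def2-SVP in the gas phase, energies are told in electronic energy and a barrier is measured from the reactant at its lowest located minimum, save where something else is named. The step from `COc1ccc(C(=S)Oc2ccccc2)cc1` has a barrier of 42.8 kcal/mol in electronic energy above the reactant at its lowest located minimum at ωB97M-V/def2-TZVP//B3LYP-D3(BJ)/def2-SVP in the gas phase.

Does that number stay put when the method for the energy changes and the geometries stay as they are? With the saddle point and the minima on both sides kept as optimised at B3LYP-D3(BJ)/def2-SVP, the barrier in electronic energy above the reactant at its lowest located minimum in the gas phase comes to 41.5 kcal/mol at B3LYP-D3(BJ)/def2-SVP, 41.0 kcal/mol at B3LYP/6-31G(d), 45.1 kcal/mol at M06-2X/6-311+G(d,p), 43.3 kcal/mol at ωB97X-D/def2-TZVP and 42.8 kcal/mol at ωB97M-V/def2-TZVP.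

How does each of these stand against the level that produced the geometries? In one comparison, set against B3LYP-D3(BJ)/def2-SVP, B3LYP/6-31G(d)//B3LYP-D3(BJ)/def2-SVP moves the barrier, counted from the reactant at its lowest located minimum, by 0.5 kcal/mol: the two values count as about the same; both barriers are in electronic energy in the gas phase. In a second comparison, set against B3LYP-D3(BJ)/def2-SVP, ωB97X-D/def2-TZVP//B3LYP-D3(BJ)/def2-SVP raises the barrier, counted from the reactant at its lowest located minimum, by 1.8 kcal/mol; both barriers are in electronic energy in the gas phase. And in a third comparison, set against B3LYP-D3(BJ)/def2-SVP, M06-2X/6-311+G(d,p)//B3LYP-D3(BJ)/def2-SVP raises the barrier, counted from the reactant at its lowest located minimum, by 3.6 kcal/mol; both barriers are in electronic energy in the gas phase.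

Does a continuum solvent around the molecule shift the barrier? For the polar medium, at B3LYP-D3(BJ)/def2-SVP, in electronic energy, a conductor-like polarizable continuum model of acetonitrile in place of the gas phase moves the barrier, counted from the reactant at its lowest located minimum, by 0.2 kcal/mol: the two values count as about the same, and at B3LYP-D3(BJ)/def2-SVP, in electronic energy, the SMD (solvation model based on density) continuum model of acetonitrile in place of the gas phase moves the barrier, counted from the reactant at its lowest located minimum, by 0.1 kcal/mol: the two values count as about the same. For the aromatic medium, at B3LYP-D3(BJ)/def2-SVP, in electronic energy, a conductor-like polarizable continuum model of toluene in place of the gas phase moves the barrier, counted from the reactant at its lowest located minimum, by 0.1 kcal/mol: the two values count as about the same, and at B3LYP-D3(BJ)/def2-SVP, in electronic energy, the SMD (solvation model based on density) continuum model of toluene in place of the gas phase moves the barrier, counted from the reactant at its lowest located minimum, by 0.1 kcal/mol: the two values count as about the same.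

Where does the step lead? The path ends at `COc1ccc([C:8](=[O:3])[S:5][c:7]2ccccc2)cc1`, in which the phenyl ring is bonded to sulfur and the oxygen stands on C8 as a carbonyl group. The step has a reaction energy of -10.9 kcal/mol in electronic energy between the minima at the two ends of the path at ωB97M-V/def2-TZVP//B3LYP-D3(BJ)/def2-SVP in the gas phase. The path shows a reaction energy of -9.2 kcal/mol in electronic energy between the minima at the two ends of the path at B3LYP-D3(BJ)/def2-SVP in the gas phase.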